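`CC(C)/[N:5]=[C:8](\C)[N-:1][N+:6]#[C:3]c1ccccc1`

At what distance between C3 and N5 does this step pass its saddle point, and how high does that point lie? The step as drawn is `CC(C)/[N:5]=[C:8](\C)[N-:1][N+:6]#[C:3]c1ccccc1>>CC(C)[n:5]1[c:8](C)[n:1][n:6][c:3]1-c1ccccc1`. As drawn, from left to right, this step is a ring closure of an N-imidoyl nitrile imine to a 4H-1,2,4-triazole.

The open chain carries a formal negative charge on N1 and a formal positive charge on N6, and the product carries neither. An isopropyl group sits on N5, a methyl group on C8 and a phenyl group on C3. The five-membered ring of the product holds N5, C8, N1, N6 and C3. One bond forms, C3-N5, and none breaks. Across the step, N1-C8 rises to a double bond and C8-N5 drops to a single bond, while C3-N6, drawn triple in the reactant, ends as a ring bond.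

What separates the two joining atoms? The optimised structures have C3-N5 measuring 2.49 Å at the transition state and C3-N5 measuring 1.39 Å at the product end of the path. Charges are IAO charges and bond orders are Wiberg bond orders in the IAO basis, at B3LYP-D3(BJ)/def2-SVP. How much of the new bond exists at the saddle point? C3-N5 has made 11% of its change in bond order at the transition state, with a bond order of 0.18 for C3-N5. The three redrawn bonds stand at a bond order of 1.14 for N1-C8, a bond order of 2.20 for C3-N6 and a bond order of 1.72 for C8-N5. This is an early transition state.

Do the joining atoms change in charge on the way there? The calculation places 0.09 e on C3 at the reactant end of the path and then 0.14 e on C3 at the transition state. For the other end of the new bond it has -0.38 e on N5 at the reactant end of the path and then -0.36 e on N5 at the transition state.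

How high is the saddle point, and where does the step end? Here the level is ωB97M-V/def2-TZVP//B3LYP-D3(BJ)/def2-SVP in the gas phase, energies are told in electronic energy and a barrier is measured from the reactant at its lowest located minimum, save where something else is named. The ring closure has to clear a barrier that comes to 3.8 kcal/mol in electronic energy above the reactant at its lowest located minimum at ωB97M-V/def2-TZVP//B3LYP-D3(BJ)/def2-SVP in the gas phase. Does a continuum medium alter the picture? As one case, going from the gas phase to the SMD (solvation model based on density) continuum model of acetonitrile at B3LYP-D3(BJ)/def2-SVP, in electronic energy, moves the barrier, counted from the reactant at its lowest located minimum, by 0.5 kcal/mol: the two values count as about the same. The step ends with a -60.8 kcal/mol reaction energy in electronic energy between the reactant and the product, each at its lowest located minimum at ωB97M-V/def2-TZVP//B3LYP-D3(BJ)/def2-SVP in the gas phase.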